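The 3-chlorophenyl member: `CC(C)/[CH:9]=[S+:5]/[O-:1].Clc1cccc([CH:3]=[CH2:6])c1>>CC(C)[C@H:9]1[S:5][O:1][C@@H:3](c2cccc(Cl)c2)[CH2:6]1`. The cyclobutyl member: `CC(C)/[CH:9]=[S+:5]/[O-:1].C1CC([CH:3]=[CH2:6])C1>>CC(C)[C@@H:9]1[S:5][O:1][C@H:3](C2CCC2)[CH2:6]1`. One class holds both reactions shown: taken from left to right as drawn, either one is a 1,3-dipolar cycloaddition of a sulfine (a thiocarbonyl oxide) to an alkene.

Same in both: the left-hand side has the sulfine `CC(C)/[CH:9]=[S+:5]/[O-:1]`, with an isopropyl group on C9, a double bond between C9 and S5, and O1 on S5, formal plus on S5 and formal minus on O1. Its partner on that side is a monosubstituted alkene: C6 is a terminal methylene, and C3 carries one hydrogen and the group that varies. The right-hand side is one molecule, a saturated five-membered ring running C9, S5, O1, C3, C6 and back to C9, with one sulfur, one oxygen and three carbons, and the formal charges are gone. The new bonds, the same two in both reactions, are C9-C6 and O1-C3. C9-S5 drops to a single bond, and C6-C3 drops to a single bond. C9 and C3 are stereocentres on the right-hand side.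

The one group changed is the one on C3. In the 3-chlorophenyl member it is a benzene ring joined to C3 through one ring carbon, with the chlorine meta to that carbon. In the cyclobutyl member it is a four-membered carbon ring, also joined to C3 through one ring carbon. On the left-hand side this group stands directly on an alkene carbon, one of the atoms whose bonds change. On the right-hand side it stands on that same atom, C3, now a ring carbon bonded to O1 and C6.

What is compared throughout is the electronic reaction energy in the gas phase; a reaction energy is, for both members, the difference between the separate, relaxed molecules of the two sides, left-hand side subtracted from right-hand side; a difference of 1.0 kcal/mol or less is too close to call; above that, the lower reaction energy is the more negative or less positive one; the four numbers rest on the structures optimised at B3LYP-D3(BJ)/def2-SVP.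

The reaction energies at M06-2X/def2-TZVP are -35.9 kcal/mol (the 3-chlorophenyl member) and -39.6 kcal/mol (the cyclobutyl member), so that the cyclobutyl member lies 3.7 kcal/mol lower.

The 3-chlorophenyl member's reaction energy at ωB97M-V/def2-TZVP amounts to -35.9 kcal/mol, the cyclobutyl member's to -39.0 kcal/mol: the cyclobutyl member is lower in reaction energy by 3.1 kcal/mol.

The difference, the cyclobutyl member's reaction energy less the 3-chlorophenyl member's, is what a formal exchange would cost or give: the cyclobutyl member's reaction forwards together with the 3-chlorophenyl member's backwards.

The step from M06-2X/def2-TZVP to ωB97M-V/def2-TZVP changes the reaction energy of the 3-chlorophenyl member by 0.0 kcal/mol and that of the cyclobutyl member by +0.6 kcal/mol; with its sign, the difference is -3.7 kcal/mol before and -3.1 kcal/mol after the change, 0.6 kcal/mol apart.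

The count for this class covers 480 pairs built from 376 reactions: this change of level shifts a reaction energy by 0.6 kcal/mol and the difference within a pair by 0.3 kcal/mol, median sizes; in eight pairs out of ten the difference changes by at most 0.7 kcal/mol; for the 354 pairs that can be ranked at M06-2X/def2-TZVP, the ranking at ωB97M-V/def2-TZVP is the same in 334, reversed in none and too close to call in 20; that count includes this pair.

Given a further pair from this class, the difference at M06-2X/def2-TZVP is kept as the estimate at ωB97M-V/def2-TZVP, with 0.7 kcal/mol either way covering eight cases out of ten; the lower member stays the lower in 334 of 354 pairs that can be ranked; one reaction energy alone shifts by 0.6 kcal/mol in the median, at least double the 0.3 kcal/mol of a difference; the accuracy of either level is not what these counts test.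

Held against that rule, this pair's difference changes by 0.6 kcal/mol, within the rule's 0.7 kcal/mol; the cyclobutyl member stays the lower member, at M06-2X/def2-TZVP and at ωB97M-V/def2-TZVP.

How often such an estimate holds was counted on some computed cases of the class; for further cases it may hold less often.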